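Let us put the step on the board and read it slowly: `C[C:8]1=[C:7](c2ccc(Br)cc2)[CH2:5][C:2](=O)[O:4][CH2:1]1>>C[C:8]([C:7](c1ccc(Br)cc1)=[CH2:5])=[CH2:1].O=[C:2]=[O:4]`.

On first sight of these structures the forecaster reasoned that nothing would attack from outside. It concluded that the whole cost would be paid by bond cleavage before the new pi bonds and the linear carbon dioxide unit had developed. The forecaster judged that the barrier would carry all of that cost.

Let us now read what the drawing itself gives us. The lactone is a ring of six atoms, and going round it we meet C1, O4, C2, C5, C7 and C8. C2 carries the carbonyl oxygen, C7 carries the bromophenyl group and C8 carries a methyl group. Two bonds break, C5-C2 and C1-O4. C7-C8 drops to a single bond, while C5-C7, C8-C1 and O4-C2 each rise to a double bond. What remains of the ring is the diene, and carbon dioxide is the second product.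

As drawn, from left to right, this step is a retro-hetero-Diels-Alder loss of carbon dioxide from a 3,6-dihydro-2-pyranone to a diene.

Now the substituents, and what they might do to the two breaking bonds. The forecaster reasoned that the bromophenyl group on C7 would stabilise radical or carbanionic character developing at C5, which is probably mistaken, since the group sits on the middle carbon of the resulting allyl unit and cannot delocalise that character. It expected this supposed help to favour advanced stretching of C5-C2. The forecaster thought that C1-O4 would lengthen and still lag. C5-C2 should then be the longer of the two at the transition state.

One question about the saddle point remains, namely where it would stand along the path. The forecaster reasoned that the diene and carbon dioxide geometries would have to be largely formed before the system could relax. It concluded that the transition state would be late.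

That is all the thinking the structures alone can offer, so we turn to the calculation.

How high is the climb? What follows is electronic energy at ωB97M-V/def2-TZVP on geometries from B3LYP-D3(BJ)/def2-SVP in the gas phase wherever nothing else is named, with each barrier counted from the reactant at its lowest located minimum. The step as a whole comes with a 2.7 kcal/mol reaction energy in electronic energy between the separate, relaxed molecules of the two sides at ωB97M-V/def2-TZVP//B3LYP-D3(BJ)/def2-SVP in the gas phase. With the saddle point and the minima on both sides kept as optimised at B3LYP-D3(BJ)/def2-SVP, the barrier in electronic energy above the reactant at its lowest located minimum in the gas phase comes to 38.1 kcal/mol at B3LYP-D3(BJ)/def2-SVP, 41.3 kcal/mol at PBE0-D3(BJ)/def2-TZVP, 46.2 kcal/mol at ωB97X-D/def2-SVP, 43.4 kcal/mol at ωB97X-D/def2-TZVP and 44.2 kcal/mol at ωB97M-V/def2-TZVP. The blind forecast of 45.0 kcal/mol for the barrier in electronic energy above the reactant at its lowest located minimum at ωB97M-V/def2-TZVP//B3LYP-D3(BJ)/def2-SVP in the gas phase came out 0.8 kcal/mol too high, which counts as a hit.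

Next we take the geometry, one breaking bond at a time. The carbon-carbon bond starts out with C5-C2 measuring 1.52 Å at the reactant end of the path, and the optimised saddle point has C5-C2 measuring 1.71 Å at the transition state. The forecast of 2.35 Å for C5-C2 came out 0.64 Å too long.

The carbon-oxygen bond starts out with C1-O4 measuring 1.43 Å at the reactant end of the path, and the same saddle point has C1-O4 measuring 2.26 Å at the transition state. The forecast of 2.05 Å for C1-O4 came out 0.21 Å too short.

Distances tell us only part of the story, so let us bring in the electrons as well. Here charges are IAO charges and bond orders are Wiberg bond orders in the IAO basis, at B3LYP-D3(BJ)/def2-SVP. The bond order of C1-O4 at the transition state, 0.25, is smaller than that of C5-C2, 0.67. Among the remaining bonds of the ring we find a bond order of 1.22 for C5-C7 at the transition state, a bond order of 1.52 for C8-C1 and a bond order of 1.51 for O4-C2. Beside these stands a bond order of 1.32 for C7-C8.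

What does the motion across the saddle look like? The computed structure has a single imaginary frequency of 424i cm-1. Of the stretching of the two breaking bonds in the imaginary mode, C5-C2 makes up 46%.

The ring oxygen gives us one pair of charges to set side by side. We have O4 with a charge of -0.33 e at the reactant end of the path, and then O4 with a charge of -0.45 e at the transition state.

That leaves the question of how far each bond has come. Along the path the bonds change in one stage. As for the sequence, along the path C5-C2 lags behind C1-O4. C5-C2 has made 31% of its change in bond order at the transition state, and C1-O4 has made 73% of its change in bond order. On average the two breaking bonds stand at 52% of their change in bond order. The two bonds also give us a synchronicity of 0.59 at the transition state.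

The blind forecast that the transition state would be late does not hold: this is a central transition state.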